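`c1(C)ccc(cc1)S(/N=[C:5](/[CH:1]1[CH2:7][CH2:6][CH2:3][CH2:2][CH2:4]1)N(C)C)(=O)=O`

What stays the same on both sides of this step is every connection: the ring keeps its atoms, C1 keeps its bond to C5, and C5 still carries the dimethylamino group and the nitrogen of the sulfonyl imine. You asked what the ring pays to leave its chair, and the answer starts from the drawing: `c1(C)ccc(cc1)S(/N=[C:5](/[CH:1]1[CH2:7][CH2:6][CH2:3][CH2:2][CH2:4]1)N(C)C)(=O)=O`. No bond forms or breaks: this is a cyclohexane ring moving out of its chair. The moving part is the ring C1-C4-C2-C3-C6-C7, closed by the bond from C7 back to C1. Beyond C5 sit the sulfonyl group and its tolyl ring, outside the moving part. The two minima are a chair and a twist-boat. In the chair, C5 on C1 is axial. A chair with an axial group need not be the lower of the ring's two chairs. Behind the energies and structures stands a neural network potential, OrbMol v2.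

The forecaster, seeing only the drawing and the motion, began from the bare ring, where leaving a chair for a twist-boat carries a familiar cost at the crest, and asked how the substituent shifted that baseline. C5 looked bulky to the forecaster, a fully substituted flat amidine carbon pressing on the axial hydrogens of C2 and C6, and although it could turn its face, the dimethylamino and sulfonyl imine arms flanked both sides, leaving the start with extra strain. The forecaster reasoned that the twist-boat relieved much of that strain, as C1 could take a roughly pseudo-equatorial position and carry C5 away from those hydrogens, which brought the end point down relative to the start. The crest, the forecaster judged, gained less, for flattening around C1 partly opened the contacts but squeezed C5 against neighbouring ring hydrogens through eclipsing, and the barrier came down by only a little. The tolyl sulfonyl arm seemed remote to the forecaster, a spectator that at most adjusted its torsions.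

Now set the forecast beside the calculation, taking the top of the path first. The measure is gas-phase electronic energy, from the starting minimum. The ring crosses a barrier of 8.6 kcal/mol on its way out of the chair. The path started from a single starting conformer. For the barrier the guess stood at 9.6 kcal/mol, 1.0 kcal/mol too high. Next comes the end of the step. Counted from the start, the final form is 5.1 kcal/mol higher. On end minus start the forecaster offered 3.6 kcal/mol, which is 1.5 kcal/mol too low. The twist-boat sits behind a barrier of 3.5 kcal/mol for the way back. Puckering gives a view of the ring atoms alone along the same path. The ring's puckering amplitude reads 0.58 Å at the saddle, against 0.56 Å in the chair and 0.76 Å in the twist-boat. Every one of these numbers carries its origin with it. The potential imitates ωB97M-V in def2-TZVPD. When you use this result, keep its reach in mind: it describes a single step away from the chair, with C5 still attached to C1. The step stops short of the inverted chair, which was not calculated.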